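The bonds to make and break can be read off the labels of `C/[CH:7]=[CH:3]/[N:4](C)[CH:1](C)[CH3:5]>>C[CH:1]=[CH2:5].C[CH2:7]/[CH:3]=[N:4]/C`. N4 carries a methyl group, the chain through C3 and C7, and C1, which bears a methyl group and the carbon C5. C7-H5 forms, C5-H5 breaks and C1-N4 breaks, so one molecule comes apart into two. H5 has to pass from C5 to C7. C1-C5 rises to a double bond, N4-C3 rises to a double bond, and C3-C7 drops to a single bond. At the saddle point the reacting atoms C1, C5, H5, C7, C3 and N4 form a ring of six atoms.

We locate that saddle point and the minima on both sides at B3LYP-D3(BJ)/def2-SVP in the gas phase. Every other level here is a single point on those geometries. How high is the barrier at the level of the geometries? What does each other level give for this same saddle point, and how far does its barrier stand from the one we begin with?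

One convention for the board: what follows is electronic energy at B3LYP-D3(BJ)/def2-SVP in the gas phase wherever nothing else is named, with each barrier counted from the minimum at the reactant end of the path. The level of the geometries gives a barrier in electronic energy above the minimum at the reactant end of the path at B3LYP-D3(BJ)/def2-SVP in the gas phase that comes to 47.9 kcal/mol. Beside it we write a reaction energy in electronic energy between the minima at the two ends of the path at B3LYP-D3(BJ)/def2-SVP in the gas phase that comes to 11.7 kcal/mol.

Keeping the basis set, we turn to B3LYP/def2-SVP. Here the calculation has a barrier in electronic energy above the minimum at the reactant end of the path at B3LYP/def2-SVP//B3LYP-D3(BJ)/def2-SVP in the gas phase that comes to 48.7 kcal/mol. For the two ends of the path we note a reaction energy in electronic energy between the minima at the two ends of the path at B3LYP/def2-SVP//B3LYP-D3(BJ)/def2-SVP in the gas phase that comes to 8.7 kcal/mol. What is the shift from our starting barrier? In electronic energy in the gas phase, the change from B3LYP-D3(BJ)/def2-SVP to B3LYP/def2-SVP//B3LYP-D3(BJ)/def2-SVP moves the barrier, counted from the minimum at the reactant end of the path, by 0.8 kcal/mol, which counts as about the same.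

Now we leave that basis set and take M06-2X/def2-TZVP. The saddle point now stands at a barrier in electronic energy above the minimum at the reactant end of the path at M06-2X/def2-TZVP//B3LYP-D3(BJ)/def2-SVP in the gas phase that comes to 54.1 kcal/mol. The entry for the ends of the path is a reaction energy in electronic energy between the minima at the two ends of the path at M06-2X/def2-TZVP//B3LYP-D3(BJ)/def2-SVP in the gas phase that comes to 11.8 kcal/mol. We mark the shift on the board as well: in electronic energy in the gas phase, the change from B3LYP-D3(BJ)/def2-SVP to M06-2X/def2-TZVP//B3LYP-D3(BJ)/def2-SVP raises the barrier, counted from the minimum at the reactant end of the path, by 6.2 kcal/mol.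

One column remains, and on the same structures we find a barrier in electronic energy above the minimum at the reactant end of the path at ωB97M-V/def2-TZVP//B3LYP-D3(BJ)/def2-SVP in the gas phase that comes to 54.6 kcal/mol. Next to it goes a reaction energy in electronic energy between the minima at the two ends of the path at ωB97M-V/def2-TZVP//B3LYP-D3(BJ)/def2-SVP in the gas phase that comes to 10.6 kcal/mol. And the shift for this last column? In electronic energy in the gas phase, the change from B3LYP-D3(BJ)/def2-SVP to ωB97M-V/def2-TZVP//B3LYP-D3(BJ)/def2-SVP raises the barrier, counted from the minimum at the reactant end of the path, by 6.7 kcal/mol.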